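Groups first. In `O[N:4]([OH:8])[CH2:3][NH2:7]`, C3 carries an amino group and two hydrogens, and its neighbour N4 carries two hydroxyl groups, one of them the hydroxyl with O8. N4 has no hydrogen of its own. Everything below starts from this one small molecule, and there are two ways to reorganise it.

Path 2, drawn out: `O[N:4]([OH:8])[CH2:3][NH2:7]>>O[N:4]([NH2:7])[CH2:3][OH:8]`. The amino group on C3 and the hydroxyl group on N4 trade places. N4-N7 forms and C3-O8 forms, while C3-N7 breaks and N4-O8 breaks. That is two bonds made and two lost, and at the transition state the reacting atoms make a ring of four atoms. The product is `[NH2:7][N:4](O)[CH2:3][OH:8]`, neutral as drawn, with N7 now on N4 and O8 now on C3.

Path 1, drawn out: `N[CH2:3][N:4](O)[OH:8]>>[NH2+]=[CH:3][N:4](O)[O-:8].[H][H]`. Here the heavy atoms stay connected as they were. C3-H3 breaks, O8-H8 breaks and H8-H3 forms. That leaves `[H][H]` and `[NH2+]=[CH:3][N:4]([O-:8])O`, which as drawn has a positive charge on the amino nitrogen and a negative charge on O8.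

From the structures alone the forecaster reasoned that C3-H3 and O8-H8 would have to be largely broken before H8-H3 paid anything back. It expected that a charge-separated product with no solvent around it would make path 1 strongly uphill. For path 2 the forecaster thought that the migrating groups would bridge and assist through their lone pairs. It reasoned that the swap should give a neutral product below the reactant, and that this should pull the barrier down. The forecaster expected that path 2 would have the lower barrier, and it guessed a figure for the gap.

The level is ωB97M-V/def2-TZVP//B3LYP-D3(BJ)/def2-SVP in the gas phase and the energies are given in electronic energy, unless something else is named; a barrier is counted from the minimum at the reactant end of the path. On the ordering of the barriers, the blind forecast that path 2 would have the lower barrier does not hold: the barrier in electronic energy above the minimum at the reactant end of the path at ωB97M-V/def2-TZVP//B3LYP-D3(BJ)/def2-SVP in the gas phase on path 2, 88.3 kcal/mol, is higher than that on path 1, 59.0 kcal/mol. The blind forecast of 20.0 kcal/mol for the gap by which path 2 would lie below the other, both barriers taken in electronic energy above the minimum at the reactant end of the path at ωB97M-V/def2-TZVP//B3LYP-D3(BJ)/def2-SVP in the gas phase, came out 49.3 kcal/mol too large.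

Next the transition states, one at a time, asking how far the breaking bonds and the forming bonds have come. The bond orders are of Wiberg's kind, in the IAO basis and the charges are IAO charges, at B3LYP-D3(BJ)/def2-SVP. On path 2, N4-O8 has covered 74% of the way to its product bond order at the transition state of path 2, and C3-N7 has covered 56% of the way to its product bond order. For the two forming bonds, N4-N7 has covered 36% of the way to its product bond order, and C3-O8 has covered 35% of the way to its product bond order. Setting these side by side, N4-O8 is further along than N4-N7 at the transition state of path 2, and at the transition state of path 2, C3-N7 is further along than C3-O8. At the transition state of path 2, N4-N7 and C3-O8 are about equally far along. The two atoms that swap places show O8 with a charge of -0.68 e at the transition state of path 2 and N7 with a charge of -0.56 e.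

Turning to path 1, C3-H3 has covered 63% of the way to its product bond order at the transition state of path 1, and O8-H8 has covered 59% of the way to its product bond order. C3-H3 and O8-H8 are about equally far along at the transition state of path 1. For the forming bond, H8-H3 has covered 55% of the way to its product bond order at the transition state of path 1. By this measure H8-H3 follows the two breaking bonds more closely than the forecaster expected. Three of the reacting atoms show H3 with a charge of -0.07 e, H8 with a charge of 0.09 e and O8 with a charge of -0.43 e.

Now the two paths against each other. Placing the two barriers side by side, the barrier in electronic energy above the minimum at the reactant end of the path at ωB97M-V/def2-TZVP//B3LYP-D3(BJ)/def2-SVP in the gas phase of path 2 lies 29.3 kcal/mol above that of path 1. Path 1 is favoured over path 2, of the paths computed.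

What sets the two saddle points apart? Position along the path comes up first: the transition state is central in both paths. At the carbon that both paths share, the charge on C3 at the transition state of path 1, 0.07 e, and that at the transition state of path 2, 0.06 e, are about the same. Then the far ends of the two paths: the reaction energy in electronic energy between the minima at the two ends of the path at ωB97M-V/def2-TZVP//B3LYP-D3(BJ)/def2-SVP in the gas phase on path 2, -10.4 kcal/mol, is lower than that on path 1, 27.0 kcal/mol.

Also worth keeping in these notes: a barrier on path 2 of 83.3 kcal/mol in electronic energy above the minimum at the reactant end of the path at B3LYP-D3(BJ)/def2-SVP in the gas phase. Its counterpart is a barrier on path 1 of 50.5 kcal/mol in electronic energy above the minimum at the reactant end of the path at B3LYP-D3(BJ)/def2-SVP in the gas phase.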